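`CC(C)(c1cc(F)cc(F)c1)[CH:4]=[O+:8][BH3-:6]`

The carbonyl carbon C4 carries one hydrogen and a quaternary carbon, and that quaternary carbon bears two methyl groups and a phenyl ring. The phenyl ring has six carbons, two of which carry fluorine; each fluorine stands meta to the ring carbon joined to the quaternary carbon, and one ring carbon lies between the two fluorine-bearing carbons. The carbonyl oxygen O8 carries boron, B6, and B6 bears three hydrogens, one of them named H6. The step as drawn is `CC(C)(c1cc(F)cc(F)c1)[CH:4]=[O+:8][BH3-:6]>>CC(C)(c1cc(F)cc(F)c1)[CH2:4][O:8][BH2:6]`. The step drawn here, read from left to right, is a hydride shift from boron to carbon in the Lewis adduct of a borane and a carbonyl compound.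

The reactant, `[BH3-:6][O+:8]=[CH:4]C(C)(C)c1cc(F)cc(F)c1`, is a single molecule with two formal charges: plus on O8 and minus on B6. Its reacting atoms form an open chain, C4, O8, B6, H6, in which C4 and H6 stand at the two ends, with no bond between them. Three atoms of that chain are joined in sequence by the drawn bonds C4-O8, a double bond, and B6-O8, a single bond, and H6 hangs on B6 by the bond B6-H6. In the step, B6-H6 breaks and H6-C4 forms. C4-O8 drops to a single bond. B6-O8 is drawn as a single bond on both sides. The methyl groups and the fluorinated ring are drawn alike on both sides. In the product, `[BH2:6][O:8][CH2:4]C(C)(C)c1cc(F)cc(F)c1`, C4 bears two hydrogens, the quaternary carbon and O8, B6 bears two hydrogens and O8, and no atom has a formal charge.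

Electronic energies in the gas phase, barriers from the reactant at its lowest located minimum; both levels on geometries from B3LYP-D3(BJ)/def2-SVP. -0.2 kcal/mol: by so much this step's barrier moves from M06-2X/def2-TZVP, 15.4 kcal/mol, to ωB97M-V/def2-TZVP, 15.2 kcal/mol. The class's own record, 120 steps computed alike: a median move of 0.0 kcal/mol, eight of ten from -0.3 kcal/mol to +0.4 kcal/mol: this step lies inside that span. The class's median move, 0.0 kcal/mol, is small: what counts on a next step of this class computed alike is the allowance: the barrier at M06-2X/def2-TZVP with the median added came within 0.4 kcal/mol of the barrier at ωB97M-V/def2-TZVP in eight of ten or more of these steps. This step's own sum, 15.4 kcal/mol, misses its barrier at ωB97M-V/def2-TZVP by 0.2 kcal/mol: within the allowance; with nothing added the two barriers lie 0.2 kcal/mol apart; this step is itself among the 120 steps counted.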